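`[CH3:8][OH:4].Clc1cccc(C[CH:1]=[O:3])c1`

H8-C1 and H4-O3 have to be made, and H8-C8 and O4-H4 have to be broken, in `[CH3:8][OH:4].Clc1cccc(C[CH:1]=[O:3])c1>>[CH2:8]=[O:4].Clc1cccc(C[CH2:1][OH:3])c1`. The step drawn here, read from left to right, is an uncatalysed transfer of two hydrogens from an alcohol to a carbonyl group.

The alcohol `[CH3:8][OH:4]` is methanol. Its carbon C8 bears three hydrogens, H8 among them, and a single bond to O4, and O4 bears H4. Of the four hydrogens in this molecule, H8 and H4 are the two that leave: one sits on carbon and one on oxygen. The other two hydrogens on C8 stay where they are.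

The carbonyl partner `[O:3]=[CH:1]Cc1cccc(Cl)c1` is an aldehyde. Its carbon C1 bears one hydrogen, a double bond to O3, and a methylene group that links C1 to a benzene ring. That six-membered ring bears a chlorine, and one ring carbon stands between the carbon holding the chlorine and the carbon holding the side chain. None of the ring atoms, the chlorine or the methylene group carries a label, and the drawn structures show no change in any of them.

The two carbons deal in one hydrogen and the two oxygens in the other. H8 passes from C8 to C1: H8-C8 breaks and H8-C1 forms. H4 passes from O4 to O3: O4-H4 breaks and H4-O3 forms. C8-O4 rises to a double bond, which gives formaldehyde, `[CH2:8]=[O:4]`, with two hydrogens left on C8. C1-O3 drops to a single bond, which gives the alcohol `[OH:3][CH2:1]Cc1cccc(Cl)c1`, whose C1 now bears two hydrogens and whose O3 now bears the former H4.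

The geometries come from B3LYP-D3(BJ)/def2-SVP; the barriers, electronic energies in the gas phase, count from the separated molecules. This step's barrier reads 19.6 kcal/mol at B3LYP-D3(BJ)/def2-SVP and 25.8 kcal/mol at B3LYP-D3(BJ)/def2-TZVP, a move by +6.2 kcal/mol. For that change the class's median is +5.4 kcal/mol over 51 steps computed alike; eight of ten lie between +4.7 kcal/mol and +6.1 kcal/mol; this step lies over the upper end of that span. For a next step of this class computed alike: add the class's median to the barrier at B3LYP-D3(BJ)/def2-SVP and allow for 0.7 kcal/mol: in eight of ten or more of these steps the sum lay that near the barrier at B3LYP-D3(BJ)/def2-TZVP. This step's own sum, 25.0 kcal/mol, misses its barrier at B3LYP-D3(BJ)/def2-TZVP by 0.8 kcal/mol: more than the allowance; taken as it is, the barrier at B3LYP-D3(BJ)/def2-SVP misses that at B3LYP-D3(BJ)/def2-TZVP by 6.2 kcal/mol; this step is one of the 51 steps counted.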